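Which bonds change in this step between two molecules, and what does the calculation give for its barrier and for its class?

The step is `N[CH:1](N)[NH2:8].N=C=[C:7]=[NH:6]>>N[C:1](N)=[NH:8].N=C=[CH:7][NH2:6]`: C1 bears two amino groups next to H1 and N8, N8 bears H8 and one other hydrogen, and C7 has N6 on one side and a carbon with an imine nitrogen on the other. A class here gathers steps in which the same bonds change; in this step a carbon-hydrogen bond forms, a hydrogen-nitrogen bond forms, a carbon-hydrogen bond breaks, a hydrogen-nitrogen bond breaks, a carbon-nitrogen single bond becomes a double bond and a carbon-nitrogen double bond becomes a single bond; its fellow members are steps that start from two molecules, from a public data set, recomputed here. Of a structure only the changing bonds, and which of them have an atom in common, decide on membership; 9 non-hydrogen atoms is the largest member's size.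

Around C1 stands a one-carbon triamine, with N8 as its third amino group. Its partner is an open chain of four heavy atoms, nitrogen, carbon, carbon, nitrogen, joined by three double bonds, with one hydrogen on each nitrogen. C1-H1 breaks and C7-H1 forms, which carries H1 from C1 to C7. N8-H8 breaks and N6-H8 forms, which carries H8 from N8 to N6. C1-N8 rises to a double bond, and C7-N6 drops to a single bond. At the saddle point the reacting atoms C1, H1, C7, N6, H8 and N8 form a ring of six atoms. The products are guanidine, in which C1 now bears no hydrogen, and a chain of the same four heavy atoms in which C7 bears the former H1 and N6 is now an amino group bearing the former H8.

On geometries from B3LYP-D3(BJ)/def2-SVP throughout: electronic energies in the gas phase, with barriers from the separated molecules. Between B3LYP/def2-SVP and B3LYP-D3(BJ)/def2-SVP this step's barrier moves by -5.0 kcal/mol: from 19.4 kcal/mol to 14.4 kcal/mol. The class's own record, 33 steps computed alike: a median move of -5.6 kcal/mol, eight of ten from -6.7 kcal/mol to -4.8 kcal/mol: this step lies inside that span. Take the barrier at B3LYP/def2-SVP of a next step computed alike and add the median of its class; the barrier at B3LYP-D3(BJ)/def2-SVP should lie within 1.1 kcal/mol of that: of the steps counted, eight of ten or more bear that out. Taken as it is, this step's barrier at B3LYP/def2-SVP misses the one at B3LYP-D3(BJ)/def2-SVP by 5.0 kcal/mol; with the median added it reads 13.8 kcal/mol and misses by 0.6 kcal/mol: within the allowance. This step belongs to the 33 steps counted.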